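Start with what you can read off the drawing: `O=C(C(F)(F)F)[C:2]#[N+:3][S-:9].CO[C@H](C)[CH:5]=[O:1]>>CO[C@H](C)[C@H:5]1[C:2](C(=O)C(F)(F)F)=[N:3][S:9][O:1]1`. Take the nitrile sulfide. What sits on its reacting atoms? C2 carries a trifluoroacetyl group and is joined to N3 by a triple bond. N3 bears the formal positive charge, and S9, the end atom of the chain, bears the formal negative charge. And the partner? It is an aldehyde: C5 carries one hydrogen and a double bond to O1. Next to C5 stands a stereocentre with a methoxy group, a methyl group and a hydrogen.

As drawn, from left to right, this step is a 1,3-dipolar cycloaddition of a nitrile sulfide to a carbonyl group. This way round is one of two ways in which these two partners could add; calculation alone does not settle which way such partners take in an experiment.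

Which bonds change, then? Two bonds form. C2-C5 joins the nitrile sulfide's carbon to the aldehyde carbon, and S9-O1 joins its sulfur to the aldehyde oxygen. C5-O1 drops to a single bond. C2-N3 is a triple bond in the reactant and a double bond in the product.

What is new in the product? You now have a five-membered ring, closed through the two new bonds, and both formal charges are gone. C5 is a new stereocentre: it bears O1, C2, its hydrogen and the side chain with the methoxy group. S9 had one bond in the reactant, and now it bears both N3 and O1.

Both barriers count from the separated molecules, at B3LYP-D3(BJ)/def2-SVP, with geometries and harmonic frequencies of that level, as ideal gases at 298.15 K and 1 atm each; in this class two molecules meet at the saddle point. A Gibbs free energy of activation adds to the electronic barrier the changes in zero-point energy, thermal enthalpy and, times minus the temperature, entropy. This step's barrier: 5.7 kcal/mol in electronic energy, 22.4 kcal/mol in free energy; the correction is +16.7 kcal/mol. By itself the entropy term is +16.0 kcal/mol: two molecules that moved freely are one unit at the saddle point, and that motion is now vibration. Counted over 52 of the class's steps, the correction has a median of +13.8 kcal/mol; the middle four fifths reach from +12.3 kcal/mol to +15.1 kcal/mol; the step told here lies over that range. Once 13.8 kcal/mol was added, the electronic barrier came within the margin, 1.5 kcal/mol, of the barrier in free energy in at least four of five counted steps; estimate a further step likewise. The rule's answer for this step is 19.5 kcal/mol, the calculated barrier 22.4 kcal/mol; they part by 2.9 kcal/mol: outside the margin.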